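The groups at the reacting atoms can be read from the reaction as drawn: `CC(=O)c1ccc(-c2cc[c:4]([N+:3]#[C-:7])cc2)cc1>>CC(=O)c1ccc(-c2cc[c:4]([C:7]#[N:3])cc2)cc1`. As drawn, from left to right, this step is a rearrangement of an isocyanide to a nitrile.

C4 is a carbon of a six-membered benzene ring, and its two ring neighbours each bear one hydrogen. Its third bond in the reactant runs to N3, the nitrogen of an isocyano group. N3 carries a formal positive charge and is joined by a triple bond to C7. C7 is the terminal atom of the group; it carries a formal negative charge and bears no further substituent. The ring carbon para to C4 is bonded to a second benzene ring, which makes the reactant a biphenyl. That second ring holds an acetyl group at its own para position, where a carbonyl carbon is double-bonded to oxygen and also bears a methyl group. The acetyl group and the bond between the rings lie outside the list of changing bonds, and the drawn structures show both unaltered on the two sides of the reaction.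

Two bonds change, and C4 belongs to both: C4-N3 breaks and C4-C7 forms. The triple bond between N3 and C7 is drawn on both sides, so the two atoms stay joined to each other while the atom attached to the ring changes from nitrogen to carbon. The reactant and the product are isomers. New in the product is the C4-C7 bond: C4 now bears C7, and C7 bears a cyano nitrogen, N3, which is terminal, with neither atom carrying a formal charge.

In this class one molecule passes through the saddle point; level, geometries and harmonic frequencies: B3LYP-D3(BJ)/def2-SVP, gas phase; both barriers count from the reactant at its lowest located minimum. Added here is the change in zero-point energy, the energy that a molecule's vibrations keep even at absolute zero. The barrier goes from 42.0 kcal/mol in electronic energy to 40.4 kcal/mol with zero-point energy: by -1.6 kcal/mol. Over 192 counted reactions of the class: a median of -1.6 kcal/mol, -1.8 kcal/mol to -1.6 kcal/mol for four in five. What to try on a further reaction of the class: take off 1.6 kcal/mol, allow a margin of 0.2 kcal/mol; at least four cases in five stayed inside that. For this reaction the median correction gives 40.4 kcal/mol, the computed barrier 40.4 kcal/mol: a gap of 0.0 kcal/mol, inside the margin.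

How often such an estimate holds was counted on some computed cases of the class; for further cases it may hold less often.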